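The question is how high the barrier of the step `CS(=O)(=O)[C:5]([CH:8]=[CH2:4])=[CH2:2].COC(=O)OC[CH:7]=[O:9]>>COC(=O)OC[C@H:7]1[CH2:2][C:5](S(C)(=O)=O)=[CH:8][CH2:4][O:9]1` stands, and what that figure depends on. C5 carries the methylsulfonyl group and is bonded to the methylene end C2 and to C8, which carries the methylene end C4. C7 is the aldehyde carbon, double-bonded to O9, and its neighbour is a methylene group bearing the carbonate. C2-C7 and C4-O9 form, and a six-membered ring closes. C5-C8 rises to a double bond, while C2-C5, C8-C4 and C7-O9 each drop to a single bond. As drawn, from left to right, this step is a hetero-Diels-Alder reaction of a diene with a heterodienophile.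

The forecaster reasoned that the aldehyde carbonyl would be a poor partner, with its strong and polarised pi bond. It reasoned that the sulfonyl group would drain electron density from the diene and that the orbital gap would stay wide. The forecaster expected a penalty for bringing the diene into its s-cis conformation. The forecaster reasoned that two pi bonds would give way to two single bonds. One would expect a strong carbonyl pi bond to be sacrificed for an ether bond, and the forecaster judged that the energy released would stay below that of an all-carbon cycloaddition.

The setting, unless another is named: electronic energy, ωB97M-V/def2-TZVP//B3LYP-D3(BJ)/def2-SVP, the gas phase, with a barrier measured from the separated molecules. This step's numbers are for its exo transition state, which lies above the endo one. In the calculation the saddle point stands at a 24.1 kcal/mol barrier in electronic energy above the separated molecules at ωB97M-V/def2-TZVP//B3LYP-D3(BJ)/def2-SVP in the gas phase. The blind forecast of 28.0 kcal/mol for the barrier in electronic energy above the separated molecules at ωB97M-V/def2-TZVP//B3LYP-D3(BJ)/def2-SVP in the gas phase lies 3.9 kcal/mol over the calculated value.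

Zero-point energy brings the count to a 26.6 kcal/mol barrier in electronic energy with zero-point energy above the separated molecules at ωB97M-V/def2-TZVP//B3LYP-D3(BJ)/def2-SVP in the gas phase. Next comes a 25.5 kcal/mol barrier in enthalpy above the separated molecules at ωB97M-V/def2-TZVP//B3LYP-D3(BJ)/def2-SVP in the gas phase. The free energy of activation is the free-energy gap between the saddle point and its starting state, the quantity that enters a rate constant. The harmonic treatment yields a 41.4 kcal/mol barrier in free energy (harmonic, 1 atm) above the separated molecules at ωB97M-V/def2-TZVP//B3LYP-D3(BJ)/def2-SVP in the gas phase. Treating the low modes after Grimme yields a 41.8 kcal/mol barrier in free energy (low modes after Grimme, 1 atm) above the separated molecules at ωB97M-V/def2-TZVP//B3LYP-D3(BJ)/def2-SVP in the gas phase. The other standard state gives a 39.9 kcal/mol barrier in free energy (low modes after Grimme, 1 M) above the separated molecules at ωB97M-V/def2-TZVP//B3LYP-D3(BJ)/def2-SVP in the gas phase. The harmonic treatment at that standard state comes to a 39.5 kcal/mol barrier in free energy (harmonic, 1 M) above the separated molecules at ωB97M-V/def2-TZVP//B3LYP-D3(BJ)/def2-SVP in the gas phase.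

All of these count from the separated molecules. The count can also start from the complex that the two partners form. That zero gives a 30.8 kcal/mol barrier in electronic energy above the complex of the two partners at ωB97M-V/def2-TZVP//B3LYP-D3(BJ)/def2-SVP in the gas phase. With the low modes after Grimme, the free energy from there is a 34.4 kcal/mol barrier in free energy (low modes after Grimme, 1 atm) above the complex of the two partners at ωB97M-V/def2-TZVP//B3LYP-D3(BJ)/def2-SVP in the gas phase. Counted from the complex of the two partners the barrier in electronic energy at B3LYP-D3(BJ)/def2-SVP in the gas phase is 10.8 kcal/mol higher than counted from the separated molecules. The depth of the complex is no sharp number here: in a double-zeta basis close partners borrow each other's basis functions, and that lowers both the complex and the transition state by a few kcal/mol against the separated molecules.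

What remains is where the step leads. The path shows a -20.8 kcal/mol reaction energy in electronic energy between the minima at the two ends of the path at B3LYP-D3(BJ)/def2-SVP in the gas phase. The step has a -26.1 kcal/mol reaction energy in electronic energy between the minima at the two ends of the path at ωB97M-V/def2-TZVP//B3LYP-D3(BJ)/def2-SVP in the gas phase. The two sides show a -33.7 kcal/mol reaction energy in electronic energy between the separate, relaxed molecules of the two sides at ωB97M-V/def2-TZVP//B3LYP-D3(BJ)/def2-SVP in the gas phase. The blind forecast of -20.0 kcal/mol for the reaction energy in electronic energy between the separate, relaxed molecules of the two sides at ωB97M-V/def2-TZVP//B3LYP-D3(BJ)/def2-SVP in the gas phase lies 13.7 kcal/mol over the calculated value.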